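Two pi bonds, one four-membered ring: the forecaster thought at once that such a closure should be hard. I set the structures down before going further. The reactants are `C[C:2]#[N:5]` and `O/[CH:4]=[CH:3]/O`. The product is `C[C:2]1=[N:5][CH:3](O)[CH:4]1O`. I read the changes off the drawings. C2-C4 forms. N5-C3 forms. C3-C4 drops to a single bond. The triple bond C2-N5 is drawn as a double bond in the product. The four reacting atoms make a ring of four at the transition state. C3 and C4 each carry a hydroxyl group, and C2 carries the methyl group.

Now the forecast, point by point. The forecaster reasoned that a thermal union of two pi bonds into a four-membered ring is disfavoured by symmetry. It reasoned that the nitrile triple bond is short and strong, and that it would meet the alkene poorly. In the forecaster's view the polarity of the two partners would give little help. The forecaster argued that the methyl group pushes density onto the nitrile carbon, so that this carbon should be only mildly electrophilic. From all this it expected a barrier above that of an ordinary cycloaddition.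

On the lengths, the forecaster reasoned that the oxygen lone pairs make the alkene carbons nucleophilic. It expected a carbon of the alkene to attack the nitrile carbon first, and it expected nitrogen to take up negative character late. The carbon-carbon contact should therefore be the closer of the two at the saddle point. On the look of the saddle point, the forecaster thought that the nitrile would have to bend and the alkene to pyramidalise before either new bond counts. It guessed a central transition state.

I turn to the calculation, geometry first. It gives C2-C4 at 1.93 Å and N5-C3 at 2.12 Å at the transition state. For the electrons I need a convention: charges are IAO charges and bond orders are Wiberg bond orders in the IAO basis, at B3LYP-D3(BJ)/def2-SVP on the data set's geometries. With that fixed, the calculation gives a C2-C4 bond order of 0.43 at the transition state and an N5-C3 bond order of 0.23. On how far each has come: C2-C4 has made 43% of its change in bond order, and N5-C3 has made 24% of its change in bond order. For the pair, the two forming bonds have made 34% of their change in bond order on average. The two old pi bonds come next, and the calculation gives a C3-C4 bond order of 1.12 and a C2-N5 bond order of 2.19. The charges show N5 with a charge of -0.49 e and C3 with a charge of 0.28 e.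

Now the energies, and again a convention: unless something else is named, an energy here is an electronic energy at B3LYP-D3/TZVP in the gas phase, and a barrier is counted from the separate reactants, each as the data set optimised it on its own. Bond orders and charges are ours, at B3LYP-D3(BJ)/def2-SVP on the geometries of the RGD1 data set; the energies are that set's own, at B3LYP-D3/TZVP; the set assigned the saddle point to this reaction with a trained classifier, and it reports no path followed from it at a DFT level. The calculation gives a 64.9 kcal/mol barrier in electronic energy at B3LYP-D3/TZVP in the gas phase (above the separate reactants, each as the data set optimised it on its own). Between the two sides it gives a -0.2 kcal/mol reaction energy in electronic energy at B3LYP-D3/TZVP in the gas phase (between the molecules of the two sides, each as the data set optimised it on its own). For the way back it gives a reverse barrier in electronic energy at B3LYP-D3/TZVP in the gas phase (above the product as the data set optimised it on its own) that comes to 65.1 kcal/mol.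

I go through the verdicts one at a time. On the carbon-carbon contact: the blind forecast of 1.90 Å for C2-C4 at the transition state was 0.03 Å too short, which counts as a hit. On the nitrogen-carbon contact: the forecast of 2.30 Å for N5-C3 was 0.18 Å too long. On the place of the saddle point: the blind forecast that the transition state would be central does not hold: the saddle point is early. On the barrier: the blind forecast of 45.0 kcal/mol for the barrier in electronic energy at B3LYP-D3/TZVP in the gas phase (above the separate reactants, each as the data set optimised it on its own) was 19.9 kcal/mol too low.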